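Start with what sits where. The nitrile oxide is `Br[C:2]#[N+:7][O-:6]`: bromine on C2, C2 joined to N7, N7 joined to O6, with the formal plus on N7 and the formal minus on O6. The two ends of the dipole are thus a carbon that carries bromine and a bare oxygen. The alkene is `C[C:4](C)=[CH:9]c1ccc(Cl)cc1`: C4 and C9 share the double bond, C4 carries two methyl groups and no hydrogen, and C9 carries one hydrogen and the para-chlorophenyl ring. Both alkene carbons have substituents, and they are different ones.

The open question is which alkene carbon meets which end of the dipole. That gives a fork with two ways. The methyl-bearing carbon at carbon path is `Br[C:2]#[N+:7][O-:6].C[C:4](C)=[CH:9]c1ccc(Cl)cc1>>C[C:4]1(C)[C:2](Br)=[N:7][O:6][C@@H:9]1c1ccc(Cl)cc1`: C2-C4 forms and O6-C9 forms, and the carbon with the two methyl groups ends up bonded to the ring carbon that holds bromine. The methyl-bearing carbon at oxygen path is `Br[C:2]#[N+:7][O-:6].C[C:4](C)=[CH:9]c1ccc(Cl)cc1>>C[C:4]1(C)[O:6][N:7]=[C:2](Br)[C@@H:9]1c1ccc(Cl)cc1`: C2-C9 forms and O6-C4 forms, and the same carbon ends up bonded to oxygen. Two bonds form on each path, a ring of five atoms closes in each product, and C4-C9 drops to a single bond and C2-N7 from a triple to a double bond in both. The bromine stays on C2 and the aryl ring stays on C9 throughout.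

From these structures the forecaster reasoned that the aryl group would stabilise positive character at C9 and that this should pull O6 toward C9. It reasoned that C2 would have to bond early and close, so two methyl groups on C4 should cost real energy at that bond. The forecaster thought that O6 would bond at a greater distance and would tolerate those methyl groups. It argued that the methyl groups should also push electron density toward C9 and that this would suit attack by C2. The forecaster judged that the relief at the bond to C2 would outweigh the aryl stabilisation at C9. The forecaster expected that the methyl-bearing carbon at oxygen path would have the lower barrier, and it put a size on the gap as well.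

Now the energies. The setting, unless another is named: electronic energy, ωB97M-V/def2-TZVP//B3LYP-D3(BJ)/def2-SVP, the gas phase, with a barrier measured from the separated molecules. The blind forecast that the methyl-bearing carbon at oxygen path would have the lower barrier holds: the barrier in electronic energy above the separated molecules at ωB97M-V/def2-TZVP//B3LYP-D3(BJ)/def2-SVP in the gas phase on the methyl-bearing carbon at carbon path, 12.7 kcal/mol, is higher than that on the methyl-bearing carbon at oxygen path, 9.4 kcal/mol. For the size of the gap, the blind forecast of 2.5 kcal/mol for the gap by which the methyl-bearing carbon at oxygen path would lie below the other, both barriers taken in electronic energy above the separated molecules at ωB97M-V/def2-TZVP//B3LYP-D3(BJ)/def2-SVP in the gas phase, came out 0.8 kcal/mol too small, which counts as a hit.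

Next, the saddle points themselves, where the reacting atoms form a ring of five atoms on each path. A note on terms: by bond order is meant the Wiberg bond order in the IAO basis, by charge the IAO charge, at B3LYP-D3(BJ)/def2-SVP. C2-C4 stands at 26% of its change in bond order at the transition state of the methyl-bearing carbon at carbon path, and O6-C9 stands at 19% of its change in bond order. C2-C9 stands at 25% of its change in bond order at the transition state of the methyl-bearing carbon at oxygen path, and O6-C4 stands at 19% of its change in bond order. As for the place of the saddle points along the paths, the transition state is early in both paths.

Putting the paths side by side, the methyl-bearing carbon at oxygen path is favoured over the methyl-bearing carbon at carbon path, of the paths computed. In numbers, the barrier in electronic energy above the separated molecules at ωB97M-V/def2-TZVP//B3LYP-D3(BJ)/def2-SVP in the gas phase of the methyl-bearing carbon at carbon path lies 3.3 kcal/mol above that of the methyl-bearing carbon at oxygen path.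

What sets the two transition states apart? Look at the two ends of the dipole. At the carbon end, the charge on C2 at the transition state of the methyl-bearing carbon at carbon path, -0.15 e, is more negative than that at the transition state of the methyl-bearing carbon at oxygen path, -0.12 e. At the oxygen end, the charge on O6 at the transition state of the methyl-bearing carbon at oxygen path, -0.34 e, is more negative than that at the transition state of the methyl-bearing carbon at carbon path, -0.30 e.

On the product side, the reaction energy in electronic energy between the separate, relaxed molecules of the two sides at ωB97M-V/def2-TZVP//B3LYP-D3(BJ)/def2-SVP in the gas phase on the methyl-bearing carbon at carbon path, -58.1 kcal/mol, is higher than that on the methyl-bearing carbon at oxygen path, -60.4 kcal/mol. One more pair of barriers for the notes: the barrier in electronic energy above the separated molecules at B3LYP-D3(BJ)/def2-SVP in the gas phase on the methyl-bearing carbon at carbon path, 6.8 kcal/mol, is higher than that on the methyl-bearing carbon at oxygen path, 4.4 kcal/mol.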